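Start with the alkyne, `[CH:6]#[C:1]CC#N`. One end of its triple bond, C6, is the terminal carbon and bears one hydrogen. The other end, C1, bears a methylene group, and that methylene bears the cyano group, so the cyano group sits one carbon away from C1. The other partner, `[BH:5]1OCCO1`, is a five-membered ring built from boron, two oxygens and two methylene carbons. Its boron, B5, sits between the two oxygens, and each oxygen is joined to one of the ring carbons. Outside the ring, B5 bears one hydrogen, H5.

Written out with labels, the step is `N#CC[C:1]#[CH:6].C1CO[BH:5]O1>>N#CC/[CH:1]=[CH:6]/[B:5]1OCCO1`. Reading across the arrow, B5 ends up on C6 and H5 ends up on C1. Two bonds form, C6-B5 and C1-H5, and one bond breaks, B5-H5. C6-C1 is drawn triple on the left and double on the right. The methylene with its cyano group stays on C1, and the ring stays on boron. No bond of the cyano group or of the ring changes as drawn, so the drawing comes down to four atoms: C1, C6, B5 and H5. As drawn, from left to right, this step is a hydroboration of an alkyne by a free monomeric borane, boron and hydrogen adding to one side over four centres.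

A chemist looking at this drawing wants to know where those four atoms stand along the way and what the climb costs. What follows is electronic energy at B3LYP-D3(BJ)/def2-SVP in the gas phase, with each barrier counted from the complex of the two partners, wherever nothing else is named. The bond orders are of Wiberg's kind, in the IAO basis and the charges are IAO charges.

How far apart do C6 and B5 stand on the climb, how far is H5 from C1, and how long is B5-H5 there? The point at 25% of the stretch of the path in which the bonds change has an electronic energy at B3LYP-D3(BJ)/def2-SVP in the gas phase of 30.6 kcal/mol above the complex of the two partners, with 2.01 Å for C6-B5 (bond order 0.29), 2.05 Å for C1-H5 (0.02), 1.22 Å for B5-H5 (0.85).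

Where on the path does the transition state lie? The transition state comes at 41% of the stretch of the path in which the bonds change.

How high is that transition state? The calculation gives a barrier of 38.2 kcal/mol at B3LYP-D3(BJ)/def2-SVP in the gas phase, in electronic energy, above the complex of the two partners. Beside it stands a barrier of 38.6 kcal/mol at ωB97M-V/def2-TZVP//B3LYP-D3(BJ)/def2-SVP in the gas phase, in electronic energy, above the complex of the two partners.

How far have the bond changes come at that point? Judged by how far the bond changes have come at the transition state, 34% on average (under 40% early, over 60% late), the transition state is early; the per cent of the stretch says where it lies on the way, which is another measure. Along the path the bonds change in one stage.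

Beyond the transition state, the atoms to watch are again C6, B5 and H5, with C1 as the carbon that takes H5 over. The point at 74% of the stretch of the path in which the bonds change has an electronic energy at B3LYP-D3(BJ)/def2-SVP in the gas phase of 2.9 kcal/mol above the complex of the two partners, with 1.54 Å for C6-B5 (bond order 0.90), 1.13 Å for C1-H5 (0.79), 1.68 Å for B5-H5 (0.12). At 74% of that stretch the path is not yet at its end: the energy there lies 54.6 kcal/mol above the minimum at the product end of the path. The step as a whole comes out with a reaction energy of -51.7 kcal/mol at B3LYP-D3(BJ)/def2-SVP in the gas phase, in electronic energy, between the minima at the two ends of the path.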